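I start from the drawing, `C/[N:3]=[C:1](\C(F)(F)F)[CH-:4][N+:2]#[C:9]C1CC1>>C[n:3]1[c:1](C(F)(F)F)[cH:4][n:2][c:9]1C1CC1`. On the left, N3 carries a methyl group and is double-bonded to C1. C1 carries the trifluoromethyl group and is joined to C4, a carbon with one hydrogen and the formal negative charge. C4 is joined to N2, which has the formal positive charge and a triple bond to C9. C9 carries the cyclopropyl group. So the chain runs N3, C1, C4, N2, C9, and its two ends are the methylated nitrogen and the carbon with the cyclopropyl group.

As drawn, from left to right, this step is a ring closure of a C-imidoyl nitrile ylide to an imidazole.

C9-N3 is the new bond, and it closes the ring. The product `Cn1c(C(F)(F)F)cnc1C1CC1` has a five-membered ring, and the formal charges are gone.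

Anyone planning around this closure has three questions. How high is the barrier? How far does that figure move when the same geometries are scored by other methods? How far does it move with a solvent model around the molecule?

Start with the number itself and how it is counted: unless the sentence names something else, read every energy as electronic energy at ωB97M-V/def2-TZVP on geometries from B3LYP-D3(BJ)/def2-SVP in the gas phase and every barrier as measured from the reactant at its lowest located minimum. For the closure onto N3, the calculation finds a barrier of 0.8 kcal/mol above the reactant at its lowest located minimum, in electronic energy at ωB97M-V/def2-TZVP//B3LYP-D3(BJ)/def2-SVP in the gas phase.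

Now keep the structures and change the method: with the saddle point and the minima on both sides kept as optimised at B3LYP-D3(BJ)/def2-SVP, the barrier in electronic energy above the reactant at its lowest located minimum in the gas phase comes to 1.9 kcal/mol at B3LYP-D3(BJ)/def2-SVP, 1.9 kcal/mol at M06-2X/6-311+G(d,p), 2.3 kcal/mol at M06-2X/def2-TZVP, 1.6 kcal/mol at PBE0-D3(BJ)/def2-TZVP and 0.8 kcal/mol at ωB97M-V/def2-TZVP. The method behind the geometries serves as the reference for the next comparisons. Taking them one at a time, set against B3LYP-D3(BJ)/def2-SVP, M06-2X/6-311+G(d,p)//B3LYP-D3(BJ)/def2-SVP moves the barrier, counted from the reactant at its lowest located minimum, by 0.0 kcal/mol: the two values count as about the same; both barriers are in electronic energy in the gas phase. Next in the row, set against B3LYP-D3(BJ)/def2-SVP, M06-2X/def2-TZVP//B3LYP-D3(BJ)/def2-SVP moves the barrier, counted from the reactant at its lowest located minimum, by 0.4 kcal/mol: the two values count as about the same; both barriers are in electronic energy in the gas phase. Then, set against B3LYP-D3(BJ)/def2-SVP, PBE0-D3(BJ)/def2-TZVP//B3LYP-D3(BJ)/def2-SVP moves the barrier, counted from the reactant at its lowest located minimum, by 0.3 kcal/mol: the two values count as about the same; both barriers are in electronic energy in the gas phase.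

The solvent comes last: two solvents, each with two continuum models. For the first solvent, the barrier, counted from the reactant at its lowest located minimum, moves by 0.0 kcal/mol on the way from the gas phase into a conductor-like polarizable continuum model of acetonitrile, at B3LYP-D3(BJ)/def2-SVP, in electronic energy: the two values count as about the same. With its second model, the barrier, counted from the reactant at its lowest located minimum, moves by 0.0 kcal/mol on the way from the gas phase into the SMD (solvation model based on density) continuum model of acetonitrile, at B3LYP-D3(BJ)/def2-SVP, in electronic energy: the two values count as about the same. Turning to the other solvent, the barrier, counted from the reactant at its lowest located minimum, moves by 0.0 kcal/mol on the way from the gas phase into a conductor-like polarizable continuum model of toluene, at B3LYP-D3(BJ)/def2-SVP, in electronic energy: the two values count as about the same. With its second model, the barrier, counted from the reactant at its lowest located minimum, moves by 0.1 kcal/mol on the way from the gas phase into the SMD (solvation model based on density) continuum model of toluene, at B3LYP-D3(BJ)/def2-SVP, in electronic energy: the two values count as about the same.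

That leaves the imidazole at the end of the path. The closure comes with a reaction energy of -61.8 kcal/mol between the minima at the two ends of the path, in electronic energy at B3LYP-D3(BJ)/def2-SVP in the gas phase. It also carries a reaction energy of -69.3 kcal/mol between the minima at the two ends of the path, in electronic energy at ωB97M-V/def2-TZVP//B3LYP-D3(BJ)/def2-SVP in the gas phase.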